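`c1ccc([C@H:3]([F:4])[CH2:8][SiH3:6])nc1>>[F:4][SiH3:6].c1ccc([CH:3]=[CH2:8])nc1`
`N#Cc1cccc([C@@H:3]([F:4])[CH2:8][SiH3:6])c1>>N#Cc1cccc([CH:3]=[CH2:8])c1.[F:4][SiH3:6]`

Read from left to right, both reactions drawn here are of one class: each is a four-centre beta-elimination of a 2-substituted ethylsilane.

Handedness aside, one thing differs between the two structures: the aromatic ring on C3. The 2-pyridyl member has a pyridine ring joined to C3 through the ring carbon next to the ring nitrogen. The 3-cyanophenyl member has a benzene ring with a cyano group two ring carbons away from the carbon joined to C3. Everything else is drawn alike, except that C3 has opposite configurations in the two reactants, which does not affect the barriers. Each reactant has a two-carbon chain: C3 carries F4, one hydrogen and the ring, and C8 is a methylene carbon carrying the silyl group through Si6. C3 is a stereocentre in both reactants. In both reactions the Si6-F4 bond forms, the Si6-C8 and C3-F4 bonds break, and C8-C3 rises to a double bond. The varied group stands directly on a reacting atom, C3, and the ring's own bond to C3 stays in place. The ring nitrogen of the 2-pyridyl member and the cyano group of the 3-cyanophenyl member take part in no drawn bond change. The products are fluorosilane, common to both, and a ring bearing a vinyl group made of C3 and C8: a vinylpyridine for the 2-pyridyl member, a vinylbenzonitrile for the 3-cyanophenyl member.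

A gap is called only where it is larger than 1.0 kcal/mol; both members' barriers are counted from the reactant at its lowest located minimum; the numbers compared are electronic energies at B3LYP-D3(BJ)/def2-SVP; each structure is the one optimised in the gas phase, with the solvent model added by a single-point calculation.

In the gas phase, the 2-pyridyl member has a barrier of 34.8 kcal/mol and the 3-cyanophenyl member one of 33.1 kcal/mol: the 3-cyanophenyl member has the lower barrier, by 1.7 kcal/mol.

For the 2-pyridyl member the barrier in a conductor-like polarizable continuum model of acetonitrile is 30.3 kcal/mol, for the 3-cyanophenyl member it is 29.6 kcal/mol: the two lie 0.7 kcal/mol apart, too close to call.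

Set against the gas phase, the conductor-like model of acetonitrile moves the 2-pyridyl member's barrier by -4.5 kcal/mol and the 3-cyanophenyl member's by -3.5 kcal/mol: the gap (the 3-cyanophenyl member's barrier less the 2-pyridyl member's) goes from -1.7 kcal/mol to -0.7 kcal/mol and so moves by 1.0 kcal/mol.

Among 176 counted pairs that 134 reactions of the class form, barriers move by 2.8 kcal/mol in the median, gaps by 0.9 kcal/mol, each taken without its sign; in eight of ten pairs the gap moves by 2.2 kcal/mol at most; where the gap is called in the gas phase, in 144 pairs, the order holds in the conductor-like model of acetonitrile in 128, turns in 3 and is too close to call in 13; the class's count takes in this pair too.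

As for a further pair of this class, the estimate of the gap in the conductor-like model of acetonitrile is the gap in the gas phase, to within 2.2 kcal/mol in eight cases of ten; a barrier by itself moves by 2.8 kcal/mol in the median, at least twice as far as a gap (0.9 kcal/mol); the 2.2 kcal/mol comes from the spread of the gaps' moves and says nothing of the error of the continuum model.

This pair's own move of the gap, 1.0 kcal/mol, lies within the 2.2 kcal/mol that covers eight cases of ten; the order of the two is called in the gas phase and too close to call in the conductor-like model of acetonitrile.

How often such an estimate holds was counted on some computed cases of the class; for further cases it may hold less often.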